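`N#CC[N:8]=[N+:7]=[N-:1].COB(OC)[C:5]#[CH:3]`

The question is what exchanging the methyl group on C5 of the alkyne for a dimethoxyboryl group does to the cycloaddition with cyanomethyl azide. In `N#CC[N:8]=[N+:7]=[N-:1]` the cyanomethyl group stands on N8, the azide end that bonds to C3, and N1 is the terminal nitrogen that bonds to C5. The alkyne `[CH:3]#[C:5]B(OC)OC` carries the dimethoxyboryl group on C5, the alkyne `[CH:3]#[C:5]C` carries the methyl group there, and in both C3 bears hydrogen. The varied group sits directly on an atom that gains a bond. Two bonds form, N8-C3 and N1-C5, and they close a triazole ring of five atoms.

The forecaster reasoned that the azide would react mostly by pushing its filled orbital into the empty orbital of the alkyne. It argued that the methyl group would be a weak donor and would leave that empty orbital essentially untouched. The boron of the dimethoxyboryl group should carry an empty p orbital in conjugation with the triple bond, and that orbital should lower the empty orbital of the alkyne substantially. The forecaster expected the boron to accept some electron density from the nitrogen lone pairs of the approaching azide. The distortion of the triple bond toward the ring geometry should cost less with a strong acceptor on it. The forecaster concluded that the dimethoxyboryl member would have the lower barrier, and it guessed a figure for the gap.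

The level is ωB97M-V/def2-TZVP//B3LYP-D3(BJ)/def2-SVP in the gas phase and the energies are given in electronic energy, unless something else is named; a barrier is counted from the complex of the two partners. The blind forecast that the dimethoxyboryl member would have the lower barrier holds: the barrier in electronic energy above the complex of the two partners at ωB97M-V/def2-TZVP//B3LYP-D3(BJ)/def2-SVP in the gas phase for the dimethoxyboryl member, 20.8 kcal/mol, is lower than that for the methyl member, 24.7 kcal/mol. On the size of the gap, the blind forecast of 3.0 kcal/mol for the gap by which the dimethoxyboryl member would lie below the other, both barriers taken in electronic energy above the complex of the two partners at ωB97M-V/def2-TZVP//B3LYP-D3(BJ)/def2-SVP in the gas phase, came out 0.9 kcal/mol too small, which counts as a hit. Read from the methyl member to the dimethoxyboryl member, the barrier in electronic energy above the complex of the two partners at ωB97M-V/def2-TZVP//B3LYP-D3(BJ)/def2-SVP in the gas phase of the dimethoxyboryl member lies 3.9 kcal/mol below that of the methyl member.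

What differs at the two transition states? By bond order is meant the Wiberg bond order in the IAO basis, by charge the IAO charge, at B3LYP-D3(BJ)/def2-SVP. The varied group stands on C5. The bond to ask about next is N1-C5, the one that forms at that carbon. In the optimised structures, N1-C5 at the transition state of the methyl member, 2.18 Å, is shorter than that bond at the transition state of the dimethoxyboryl member, 2.30 Å. The other new bond, N8-C3, forms at the carbon that bears hydrogen. In the calculation, N8-C3 at the transition state of the dimethoxyboryl member, 2.08 Å, is shorter than that bond at the transition state of the methyl member, 2.21 Å. Each member can then be read on its own. Inside the dimethoxyboryl member, N8-C3 at the transition state of the dimethoxyboryl member, 2.08 Å, is shorter than N1-C5, 2.30 Å. For the methyl member, N1-C5 and N8-C3 are about equally far along at the transition state of the methyl member. The transition state is early in both members.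

Which charges sit on the two alkyne carbons? On the carbon that carries the varied group, the charge on C5 at the transition state of the methyl member, -0.02 e, is more positive than that at the transition state of the dimethoxyboryl member, -0.16 e. At the carbon that bears hydrogen, the charge on C3 at the transition state of the methyl member, -0.20 e, is more negative than that at the transition state of the dimethoxyboryl member, -0.16 e. The step ends at the triazoles `COB(OC)c1cn(CC#N)nn1` and `Cc1cn(CC#N)nn1`, and for these two the reaction energy in electronic energy between the minima at the two ends of the path at ωB97M-V/def2-TZVP//B3LYP-D3(BJ)/def2-SVP in the gas phase for the dimethoxyboryl member, -62.6 kcal/mol, is higher than that for the methyl member, -68.1 kcal/mol.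

Does the N8-C3 distance at the transition state go along with the barrier in this pair?

In this pair the lower barrier in electronic energy above the complex of the two partners at ωB97M-V/def2-TZVP//B3LYP-D3(BJ)/def2-SVP in the gas phase goes with the shorter N8-C3 distance at the transition state.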